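Which bonds have to be made and broken in `COC(=O)[C:1]1=[CH:9][CH:8]=[CH:2][C@H:3]1[SiH3:6]>>COC(=O)[C@:1]1([SiH3:6])[CH:9]=[CH:8][CH:2]=[CH:3]1`? Si6-C1 forms and Si6-C3 breaks.

The step drawn here, read from left to right, is a [1,5]-sigmatropic shift of a silyl group around a cyclopentadiene ring.

What is the reactant, `COC(=O)[C:1]1=[CH:9][CH:8]=[CH:2][C@H:3]1[SiH3:6]`? It is a five-membered carbon ring with its atoms in the order C1, C9, C8, C2, C3, closed by a single bond from C3 back to C1. Double bonds join C1 to C9 and C8 to C2. Single bonds join C9 to C8 and C2 to C3.

What sits on each ring atom? C1 bears the methyl ester group through the carbonyl carbon of that group, and it bears no hydrogen. C3 is the one saturated ring carbon: it bears Si6 and one hydrogen. C9, C8 and C2 bear one hydrogen each. Si6 bears three hydrogens.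

Where does the silyl group end up? C3 and C1 are direct neighbours in the ring, so Si6 passes from one ring carbon to the adjacent one, the carbon with the ester group. Its three hydrogens stay on it, and no bond inside the ester group changes.

What becomes of the double bonds? C3-C2 rises to a double bond. C9-C8 rises to a double bond. C1-C9 drops to a single bond. C8-C2 drops to a single bond.

What is new in the product, `COC(=O)[C:1]1([SiH3:6])[CH:9]=[CH:8][CH:2]=[CH:3]1`? C1 is now the saturated ring carbon and bears both the ester group and the silyl group, while C3 bears one hydrogen and belongs to the diene.

Gas phase, electronic energies, barriers from the reactant at its lowest located minimum; the geometries come from B3LYP-D3(BJ)/def2-SVP.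

This step's barrier reads 16.7 kcal/mol at B3LYP/def2-SVP and 16.0 kcal/mol at B3LYP-D3(BJ)/def2-SVP, a move by -0.7 kcal/mol.

That move has a median of -0.4 kcal/mol in its class (212 steps computed alike) and runs from -1.1 kcal/mol to +0.4 kcal/mol in eight of ten: this step lies inside that span.

Between B3LYP/def2-SVP and B3LYP-D3(BJ)/def2-SVP the class's median move is small, -0.4 kcal/mol: on a next step of this class computed alike it is the allowance that counts: 0.8 kcal/mol around the barrier at B3LYP/def2-SVP with the median added, as in eight of ten or more of these steps.

For this step too the sum came within the allowance: 16.3 kcal/mol, 0.3 kcal/mol from its barrier at B3LYP-D3(BJ)/def2-SVP.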